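`C[C@@H:3]([OH:1])[C@H:6](C#N)[CH3:4]`

Four bonds have to be dealt with across the drawn structures: H1-H4 forms, while C4-H4 breaks, C3-C6 breaks and O1-H1 breaks. The starting material is `C[C@@H:3]([OH:1])[C@H:6](C#N)[CH3:4]`, a secondary alcohol with a cyano group on the neighbouring carbon. C3 carries the hydroxyl group, O1 with its hydrogen H1. C6 carries the cyano group and the methyl carbon C4, and H4 is one of the hydrogens on C4.

The products are three: acetaldehyde `C[CH:3]=[O:1]`, acrylonitrile `[CH2:4]=[CH:6]C#N` and dihydrogen `[H][H]`. So the molecule comes apart between C3 and C6, and the two hydrogens leave as a pair. In the drawn products C3-O1 rises to a double bond, and C6-C4 rises to a double bond as well. Counting round the reacting atoms, O1, C3, C6, C4, H4 and H1, the transition state is a ring of six atoms.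

Several things are open. Where on the path does the transition state lie? How high is the barrier? Do the two bonds to hydrogen, one on oxygen and one on carbon, go as a pair or one by one? And does the whole change come in a single sweep or with a pause?

Two conventions are needed for the walk along the path. For the energies, the level is B3LYP-D3(BJ)/def2-SVP in the gas phase and the energies are given in electronic energy, unless something else is named; a barrier is counted from the minimum at the reactant end of the path. For the bonds, by bond order is meant the Wiberg bond order in the IAO basis.

The thing to look at in the opening part of the stretch is the carbon backbone, set beside the two hydrogens that must find each other. The calculation gives that at 25% of the stretch of the path in which the bonds change the electronic energy at B3LYP-D3(BJ)/def2-SVP in the gas phase is 40.1 kcal/mol above the minimum at the reactant end of the path, with H1-H4 at 1.59 Å (bond order 0.02), C4-H4 at 1.11 Å (0.93), C3-C6 at 2.24 Å (0.67), O1-H1 at 0.98 Å (0.83).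

Next comes the question of the summit. According to the calculation, the transition state comes at 66% of the stretch of the path in which the bonds change. The atoms of the six-membered ring are worth a look at that very place: at 66% of the stretch of the path in which the bonds change the electronic energy at B3LYP-D3(BJ)/def2-SVP in the gas phase is 77.1 kcal/mol above the minimum at the reactant end of the path, with H1-H4 at 0.93 Å (bond order 0.48), C4-H4 at 1.50 Å (0.38), C3-C6 at 2.51 Å (0.23), O1-H1 at 1.33 Å (0.34). Going by the bond changes, judged by how far the bond changes have come, the transition state is late.

How high is that summit? The calculation gives a barrier of 77.1 kcal/mol in electronic energy above the minimum at the reactant end of the path at B3LYP-D3(BJ)/def2-SVP in the gas phase. With the second method on the same geometry it gives a barrier of 88.3 kcal/mol in electronic energy above the minimum at the reactant end of the path at ωB97M-V/def2-TZVP//B3LYP-D3(BJ)/def2-SVP in the gas phase.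

Now the two hydrogens. H1 has to leave oxygen and H4 has to leave carbon, and these are two different kinds of bond. On their sequence the calculation finds that along the path O1-H1 and C4-H4 change together. As for a pause on the way, along the path the bonds change in one stage.

What remains is the product end, where the three fragments are to be looked for as separate pieces: the hydrogen pair, the aldehyde carbon C3 and the alkene carbon C6. There the calculation finds that at 98% of the stretch of the path in which the bonds change the electronic energy at B3LYP-D3(BJ)/def2-SVP in the gas phase is 61.1 kcal/mol above the minimum at the reactant end of the path, with H1-H4 at 0.78 Å (bond order 0.89), C4-H4 at 2.07 Å (0.04), C3-C6 at 2.63 Å (0.04), O1-H1 at 1.77 Å (0.06).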